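I start with the drawings. The aldehyde `[CH2:4]=[C:8](Br)[CH:9]=[O:6]` carries a bromine on C8, and its partner is the enol-ether ring `[CH:3]1=[CH:1]OCC1`, a ring of five atoms. The second member puts an ethyl group on C8 in place of the bromine: `C=C(C=O)CC`, with the same partner. That is the one change.

Now I locate it. No new bond forms at C8. C8 stands next to C4 and next to C9. C4-C3 forms, and that joins the methylene end of the aldehyde to the ring. O6-C1 forms too, and that joins the carbonyl oxygen to the ring carbon beside the ring oxygen. C4-C8 drops to a single bond. C8-C9 rises to a double bond. C9-O6 drops to a single bond. C3-C1 drops to a single bond. The reacting atoms make a ring of six: C4, C8, C9, O6, C1 and C3. The products are `BrC1=CO[C@H]2OCC[C@H]2C1` and `CCC1=CO[C@H]2OCC[C@H]2C1`.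

Before any number, I would ask what a forecaster expected from these drawings. The forecaster reasoned that the barrier would hang on how low the empty orbital of the aldehyde would sit. The forecaster expected bromine to withdraw electrons and lower that orbital. The forecaster expected the ethyl group to donate electrons and raise it. The forecaster concluded that the bromo member would have the lower barrier. The forecaster thought that a group on C8 would act more weakly than one at an end of the diene, and it guessed a definite size for the gap.

Energies are given in electronic energy at ωB97M-V/def2-TZVP//B3LYP-D3(BJ)/def2-SVP in the gas phase, unless something else is named, and a barrier is counted from the separated molecules. Turning to the two barriers: the blind forecast that the bromo member would have the lower barrier holds: the barrier in electronic energy above the separated molecules at ωB97M-V/def2-TZVP//B3LYP-D3(BJ)/def2-SVP in the gas phase for the bromo member, 14.2 kcal/mol, is lower than that for the ethyl member, 21.2 kcal/mol. The blind forecast of 2.5 kcal/mol for the gap by which the bromo member would lie below the other, both barriers taken in electronic energy above the separated molecules at ωB97M-V/def2-TZVP//B3LYP-D3(BJ)/def2-SVP in the gas phase, came out 4.5 kcal/mol too small. I write the effect of the swap down once more as one clean difference: the barrier in electronic energy above the separated molecules at ωB97M-V/def2-TZVP//B3LYP-D3(BJ)/def2-SVP in the gas phase of the bromo member lies 7.0 kcal/mol below that of the ethyl member.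

Next I go to the transition states. By bond order is meant the Wiberg bond order in the IAO basis, by charge the IAO charge, at B3LYP-D3(BJ)/def2-SVP. The group sits next to C4. I ask about C4-C3, then about O6-C1, then about the charges on the atoms of those two bonds. The two members are about the same in the share of its change in bond order that C4-C3 has made, the share of its change in bond order that O6-C1 has made, the charge on C4, the charge on O6, the charge on C3 and the charge on C1, all at the transition state.

Now I set the two new bonds against each other inside each member. At the transition state of the bromo member, O6-C1 is less advanced than C4-C3. At the transition state of the ethyl member, C4-C3 is further along than O6-C1. How far along the path do the two saddle points stand? The transition state is early in both members.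

Where does the step end? The reaction energy in electronic energy between the separate, relaxed molecules of the two sides at ωB97M-V/def2-TZVP//B3LYP-D3(BJ)/def2-SVP in the gas phase for the ethyl member, -32.8 kcal/mol, is higher than that for the bromo member, -36.1 kcal/mol.

One more pair of barriers remains, taken at the level of the geometries. The barrier in electronic energy above the separated molecules at B3LYP-D3(BJ)/def2-SVP in the gas phase for the ethyl member, 13.8 kcal/mol, is higher than that for the bromo member, 6.2 kcal/mol.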